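Let us stand at the reactant end of the path, where you have two separate molecules and every bond is still as drawn. The one is `C/[N+:5]([CH2-:9])=[CH:8]\C#N`. Look at N5: it carries a positive formal charge and a methyl group, and it sits between two carbons. C9 is a methylene end with a negative formal charge. C8 bears one hydrogen and the cyano group. The other molecule is `CO[C:6](C)=[CH2:1]`. Here C1 is the methylene end of a double bond, and C6 is the carbon that holds both the methyl group and the methoxy group.

What has to happen? Look at the product, `CO[C@:6]1(C)[C@@H:8](C#N)[N:5](C)[CH2:9][CH2:1]1`. It is a ring of five atoms. Going round, you meet N5, C9, C1, C6 and C8. So two bonds form: C8-C6 is a new bond, and C9-C1 is a new bond. Inside the alkene, C6-C1 drops to a single bond, and inside the other partner, so does N5-C8. The calculation locates an endo transition state for this step. Endo and exo go by the alkene's methyl group here, and not by its ether group.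

Now the open questions. How high does the energy stand along the way, and where on the path is the top? How long are the two new bonds at a given place on the path, and what are their bond orders there? Does the path pause anywhere between the two ends?

Two conventions are needed, and you will hear each only once. For the energies, energies are given in electronic energy at B3LYP-D3(BJ)/def2-SVP in the gas phase, unless something else is named, and a barrier is counted from the complex of the two partners. For the bonding, the bond orders are of Wiberg's kind, in the IAO basis.

Start near the reactant end and look at the two pairs of carbons that are to be joined. In the computed path, 3% into the stretch of the path in which the bonds change, the electronic energy at B3LYP-D3(BJ)/def2-SVP in the gas phase stands at 3.0 kcal/mol above the complex of the two partners; C8-C6 is 2.93 Å long (bond order 0.04), C9-C1 is 2.77 Å long (0.07).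

Where is the top? According to the calculation, the transition state lies at 34% of the stretch of the path in which the bonds change. How does that place compare with the progress of the bonds? Here judged by how far the bond changes have come, the transition state is early. What is the height there? The path's own level gives a barrier of 7.4 kcal/mol in electronic energy above the complex of the two partners at B3LYP-D3(BJ)/def2-SVP in the gas phase. A second level, applied to the same geometries, yields a barrier of 9.5 kcal/mol in electronic energy above the complex of the two partners at ωB97M-V/def2-TZVP//B3LYP-D3(BJ)/def2-SVP in the gas phase.

Is there a resting place beyond the top? For this reaction, the path runs in one stage.

Next, keep your eye on the same two pairs of carbons and move to the middle of the stretch. What do the distances and bond orders look like there, and where does the energy stand? On the computed path, 51% into the stretch of the path in which the bonds change, the electronic energy at B3LYP-D3(BJ)/def2-SVP in the gas phase stands at 2.2 kcal/mol above the complex of the two partners; C8-C6 is 2.46 Å long (bond order 0.36), C9-C1 is 1.97 Å long (0.66).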